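Read as drawn, the three-atom partner `CC[C:4]#[N+:3][N-:2]C` carries an ethyl group on C4 and a methyl group on N2, with N3 between them bearing the formal positive charge and N2 the formal negative one. The alkyne `C[C:8]#[CH:9]` has a methyl group on C8 and only a hydrogen on C9. In the product `CC[c:4]1[n:3][n:2](C)[c:8](C)[cH:9]1` the substituted alkyne carbon C8 is joined to the methylated nitrogen N2, and the unsubstituted carbon C9 is joined to C4, so the two methyl groups end up on neighbouring ring atoms while the ethyl group stands beside the ring carbon that keeps its hydrogen. The product ring as drawn has five members.

Two bonds form in this step. C4-C9 is a new bond between carbons, and N2-C8 closes the ring on the nitrogen side. No bond of the drawn structures breaks. At the saddle point the reacting atoms form a ring of five atoms.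

The structures leave the energetic questions open. How high is the barrier to bringing the two molecules into this arrangement? How does the number depend on the level chosen for the energy, when the structures themselves are kept? And what does each level give for the energy of the whole reaction? A convention is needed at this point: the level is B3LYP-D3(BJ)/def2-SVP in the gas phase and the energies are given in electronic energy, unless something else is named; a barrier is counted from the separated molecules. The saddle point and the minima on both sides were optimised at that level, and every other level enters as an energy evaluation on those structures.

With its own structures, the geometry's level yields a barrier of 4.9 kcal/mol in electronic energy above the separated molecules at B3LYP-D3(BJ)/def2-SVP in the gas phase. The accompanying value for the whole step is a reaction energy of -110.5 kcal/mol in electronic energy between the separate, relaxed molecules of the two sides at B3LYP-D3(BJ)/def2-SVP in the gas phase.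

The next entry keeps the name of the density functional and changes the basis set, and it has a barrier of 7.3 kcal/mol in electronic energy above the separated molecules at B3LYP-D3(BJ)/def2-TZVP//B3LYP-D3(BJ)/def2-SVP in the gas phase. In terms of the difference, set against B3LYP-D3(BJ)/def2-SVP, B3LYP-D3(BJ)/def2-TZVP//B3LYP-D3(BJ)/def2-SVP raises the barrier, counted from the separated molecules, by 2.4 kcal/mol, both in electronic energy in the gas phase. For the step as a whole this level returns a reaction energy of -102.3 kcal/mol in electronic energy between the separate, relaxed molecules of the two sides at B3LYP-D3(BJ)/def2-TZVP//B3LYP-D3(BJ)/def2-SVP in the gas phase.

Two further levels remain. One of them assigns the saddle point a barrier of 9.8 kcal/mol in electronic energy above the separated molecules at M06-2X/def2-TZVP//B3LYP-D3(BJ)/def2-SVP in the gas phase; here set against B3LYP-D3(BJ)/def2-SVP, M06-2X/def2-TZVP//B3LYP-D3(BJ)/def2-SVP raises the barrier, counted from the separated molecules, by 4.9 kcal/mol, both in electronic energy in the gas phase. Its figure for the overall change is a reaction energy of -108.3 kcal/mol in electronic energy between the separate, relaxed molecules of the two sides at M06-2X/def2-TZVP//B3LYP-D3(BJ)/def2-SVP in the gas phase.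

The remaining level leads to a barrier of 9.8 kcal/mol in electronic energy above the separated molecules at ωB97X-D/def2-TZVP//B3LYP-D3(BJ)/def2-SVP in the gas phase, and set against B3LYP-D3(BJ)/def2-SVP, ωB97X-D/def2-TZVP//B3LYP-D3(BJ)/def2-SVP raises the barrier, counted from the separated molecules, by 4.9 kcal/mol, both in electronic energy in the gas phase. For reactants and product it provides a reaction energy of -111.5 kcal/mol in electronic energy between the separate, relaxed molecules of the two sides at ωB97X-D/def2-TZVP//B3LYP-D3(BJ)/def2-SVP in the gas phase.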